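Two bonds have to be made in `C[N+:8](=[CH2:5])[N-:2]C(=O)C(F)(F)F.COC(=O)C[C:1]#[CH:9]>>COC(=O)C[C:1]1=[CH:9][N:2](C(=O)C(F)(F)F)[N:8](C)[CH2:5]1`: C5-C1 forms and N2-C9 forms. What has to be broken? As drawn, C5-N8 drops to a single bond and C1-C9 drops from a triple to a double bond, while every atom stays attached.

Read the atoms off the drawing. N8 carries a methyl group and a formal positive charge, and N2 carries the formal negative charge and the trifluoroacetyl group. C5 is the methylene end of that unit. In the other molecule, C9 is the terminal alkyne carbon with its hydrogen, and C1 is the inner one, joined to the methylene that leads to the methyl ester. Trace the new bonds round and you get C1, C9, N2, N8 and C5 in a five-membered ring, with N2 and N8 still joined to each other.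

As drawn, from left to right, this step is a 1,3-dipolar cycloaddition of an azomethine imine to an alkyne.

The calculation located the saddle point and the minima on both sides at B3LYP-D3(BJ)/def2-SVP, and every other level here is a single point on those structures. What does each of those other levels do to the barrier? And how high is the barrier itself at each one? One convention before any energy: the setting, unless another is named: electronic energy, B3LYP-D3(BJ)/def2-SVP, the gas phase, with a barrier measured from the separated molecules.

Take the shifts in turn. Begin with the level whose name differs from the geometry's own in the basis set alone. In the calculation, with B3LYP-D3(BJ)/def2-SVP as the reference, B3LYP-D3(BJ)/6-31G(d)//B3LYP-D3(BJ)/def2-SVP moves the barrier, counted from the separated molecules, by no more than 0.5 kcal/mol, in electronic energy in the gas phase: the two values count as about the same. Next come the two levels with the other functional in their names, one basis set after the other. For the first of these, with B3LYP-D3(BJ)/def2-SVP as the reference, ωB97X-D/6-311+G(d,p)//B3LYP-D3(BJ)/def2-SVP gives a barrier, counted from the separated molecules, that is 6.4 kcal/mol higher, in electronic energy in the gas phase. For the second, with B3LYP-D3(BJ)/def2-SVP as the reference, ωB97X-D/def2-TZVP//B3LYP-D3(BJ)/def2-SVP gives a barrier, counted from the separated molecules, that is 8.2 kcal/mol higher, in electronic energy in the gas phase.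

So how high is the barrier for this cycloaddition at each level? The step starts with a 3.7 kcal/mol barrier in electronic energy above the separated molecules at B3LYP-D3(BJ)/def2-SVP in the gas phase. Beside it stands a 3.2 kcal/mol barrier in electronic energy above the separated molecules at B3LYP-D3(BJ)/6-31G(d)//B3LYP-D3(BJ)/def2-SVP in the gas phase. Then you have a 10.1 kcal/mol barrier in electronic energy above the separated molecules at ωB97X-D/6-311+G(d,p)//B3LYP-D3(BJ)/def2-SVP in the gas phase. The fourth level gives an 11.9 kcal/mol barrier in electronic energy above the separated molecules at ωB97X-D/def2-TZVP//B3LYP-D3(BJ)/def2-SVP in the gas phase.

Now the two ends of the path: what separates the reactants from the product? The same order of levels opens with a reaction energy of -63.4 kcal/mol in electronic energy between the separate, relaxed molecules of the two sides at B3LYP-D3(BJ)/def2-SVP in the gas phase. Then comes a reaction energy of -63.8 kcal/mol in electronic energy between the separate, relaxed molecules of the two sides at B3LYP-D3(BJ)/6-31G(d)//B3LYP-D3(BJ)/def2-SVP in the gas phase. The third value is a reaction energy of -61.5 kcal/mol in electronic energy between the separate, relaxed molecules of the two sides at ωB97X-D/6-311+G(d,p)//B3LYP-D3(BJ)/def2-SVP in the gas phase. The fourth is a reaction energy of -60.9 kcal/mol in electronic energy between the separate, relaxed molecules of the two sides at ωB97X-D/def2-TZVP//B3LYP-D3(BJ)/def2-SVP in the gas phase.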